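How far along its path does the saddle point lie when this ketene meets this aldehyde, and does the step go with others of its kind?

Let us begin with what sits on and next to the reacting atoms, as drawn. The ketene `O=[C:8]=[CH:5]F` is a short chain of two carbons and an oxygen. C8, the central carbon, has a double bond to its own oxygen and a double bond to C5, and C5 carries one fluorine and one hydrogen. The aldehyde `FC(F)(F)c1ccc([CH:6]=[O:3])cc1` brings its reacting pair in the formyl group: C6 carries one hydrogen, has a double bond to O3, and is joined to a benzene ring. That ring has a trifluoromethyl group in the para position relative to C6. So a fluorine stands directly on one reacting carbon of the ketene, and a substituted aryl group stands directly on the reacting carbon of the aldehyde. The whole step, with its labels, is `O=[C:8]=[CH:5]F.FC(F)(F)c1ccc([CH:6]=[O:3])cc1>>O=[C:8]1[C@@H:5](F)[C@@H:6](c2ccc(C(F)(F)F)cc2)[O:3]1`.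

As drawn, from left to right, this step is a [2+2] cycloaddition of a ketene with a carbonyl compound to a beta-lactone.

Now take it atom by atom. C5, the carbon with the fluorine, joins C6, the aldehyde carbon, and C5-C6 is a new bond. O3, the aldehyde oxygen, joins C8, the central carbon of the ketene, and C8-O3 is a new bond. Each of these two bonds links one atom of the ketene to one atom of the aldehyde, and both form in the same step. C5-C8 drops to a single bond, and C6-O3 drops to a single bond. The atoms C8, C5, C6 and O3 are now closed into a ring. The oxygen that C8 brought along keeps its double bond, so C8 ends as the carbonyl carbon of the lactone, and O3 ends as its ring oxygen. The fluorine stays on C5, right beside that carbonyl carbon, and the aryl group stays on C6, right beside O3. C5 and C6 each keep one hydrogen and are drawn as stereocentres. The drawn product has a four-membered ring, and all atoms of both molecules end up in this one product.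

Energies are electronic, at B3LYP-D3(BJ)/def2-SVP in the gas phase, counted from the complex of the two partners; how far a bond has come means the share made of its change in Wiberg bond order between the path's two ends. 14.7 kcal/mol up to the saddle point, -32.9 kcal/mol from end to end of the path. The saddle point has C5-C6 at 2.47 Å (bond order 0.20) and C8-O3 at 1.79 Å (bond order 0.42). On the mean the two forming bonds have come 30% of their way at the saddle point; the 342 steps of its class computed alike show a median of 34%, eight of ten between 29% and 41%: this step lies at the lower edge of that span, within a point of its end. Halved at the median of their reaction energies, -30.7 kcal/mol, these steps show a median of 32% at the saddle points of the more downhill half and of 36% in the other half: 4 points apart, the more downhill half the less far along, but step by step the tie is weak (a correlation of +0.33 between reaction energy and progress; under +0.50): in this class the two halves do not part clearly; this step is of the more downhill half. Three classes computed alike, in the order of their median reaction energies, each with that median and with the median of how far the bonds have come at its saddle points: a 1,3-dipolar cycloaddition of a nitrone to an alkyne, 223 steps: -43.3 kcal/mol, 31%; this step's class, 342 steps: -30.7 kcal/mol, 34%; a 1,5-shift of an acyl group between the two oxygens of an enol ester of a 1,3-dicarbonyl compound, 73 steps: +0.3 kcal/mol, 50%. On a next step of this step's class allow for 7 points to either side of the class's median: eight of ten or more of its steps lie within that.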